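`C/[CH:1]=[CH:4]\[N:7](C)[C:5](N)=O`

I look at the reactant: `C/C=[CH:4]\[N:7](C)[C:5](N)=[O:8]`. N7 carries three groups. One is a methyl. One is the propenyl chain, bonded through C4. The third is the carbonyl carbon C5, which bears O8 and an amino group. N7 has no hydrogen. O8 is double-bonded to C5 and bonded to nothing else. C4 holds a double bond to the next alkene carbon. In channel 2 that carbon is labelled C1, and C1 bears a methyl.

Two channels open from this one structure. I commit to the bonds before anything else.

Channel 1 as drawn: `C/C=[CH:4]\[N:7](C)[C:5](N)=[O:8]>>C/C=[CH:4]\[O:8]/[C:5](N)=[N:7]/C`. Here C4-O8 forms and C4-N7 breaks. C5-N7 rises to a double bond and C5-O8 drops to a single bond. In the product the propenyl chain is on O8, and N7 keeps its methyl.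

Channel 2 as drawn: `C/[CH:1]=[CH:4]\[N:7](C)[C:5](N)=O>>C[CH:1]([C:5](N)=O)/[CH:4]=[N:7]/C`. Here C5-C1 forms and N7-C5 breaks. N7-C4 rises to a double bond and C4-C1 drops to a single bond. In the product C5 is on C1, and N7 keeps its methyl.

Each channel breaks one bond to N7. At each transition state the reacting atoms form a ring of four atoms: C4, N7, C5 and O8 in channel 1; C1, C4, N7 and C5 in channel 2.

The forecaster reasoned that O8 could reach C4 with a lone pair. It thought that the carbonyl would need no twist for this. It reasoned that the amino group on C5 would help the new double bond to N7. It argued that the methyl on N7 would help that nitrogen too. It thought that the conjugation of the propenyl group would be only mildly disturbed. For channel 2 it expected that a carbon-carbon bond would have to close at C1. It reasoned that C1 would change from planar to tetrahedral there. It judged that this geometry would demand much more distortion. The forecaster expected that channel 1 would have the lower barrier. It guessed a size for the gap.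

Barriers are counted from the reactant as the data set optimised it on its own; unless something else is named they are given in electronic energy, in the gas phase, at B3LYP-D3/TZVP.

The energies are the RGD1 data set's own, at B3LYP-D3/TZVP; the set assigned each saddle point to its reaction with a trained classifier and reports no path followed from any of them at a DFT level; bond orders and charges are ours, at B3LYP-D3(BJ)/def2-SVP on the data set's geometries.

The blind forecast that channel 1 would have the lower barrier does not hold: the barrier in electronic energy at B3LYP-D3/TZVP in the gas phase (above the reactant as the data set optimised it on its own) on channel 1, 65.2 kcal/mol, is higher than that on channel 2, 63.6 kcal/mol.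

On the size of the gap: the blind forecast of 8.0 kcal/mol for the gap by which channel 1 would lie below the other, both barriers taken in electronic energy at B3LYP-D3/TZVP in the gas phase (above the reactant as the data set optimised it on its own), came out 9.6 kcal/mol too large.

I put the two barriers side by side: the barrier in electronic energy at B3LYP-D3/TZVP in the gas phase (above the reactant as the data set optimised it on its own) of channel 2 lies 1.6 kcal/mol below that of channel 1. Channel 2 and channel 1 lie too close to name a winner.

The products next: the reaction energy in electronic energy at B3LYP-D3/TZVP in the gas phase (between the molecules of the two sides, each as the data set optimised it on its own) on channel 2, 0.5 kcal/mol, is lower than that on channel 1, 22.1 kcal/mol.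

Now I turn to the saddle points, and I need one scale for them: the bond orders are of Wiberg's kind, in the IAO basis, at B3LYP-D3(BJ)/def2-SVP on the data set's geometries.

I take channel 1. Its saddle point has 1.78 Å for C4-O8 and 1.90 Å for C4-N7 at the transition state of channel 1. On average the two forming and breaking bonds stand at 54% of their change in bond order. Between the two bonds: at the transition state of channel 1, C4-N7 and C4-O8 are about equally far along. The transition state of channel 1 is central.

Channel 2 gets the same questions. On its saddle point I read 2.07 Å for C5-C1 and 1.59 Å for N7-C5 at the transition state of channel 2. On average the two forming and breaking bonds stand at 39% of their change in bond order. The transition state of channel 2 is early.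

One measure remains for the two saddle points: the synchronicity at the transition state of channel 1, 0.99, is larger than that at the transition state of channel 2, 0.86.

Is the barrier tied to how far the two bonds have come at the transition state?

In this pair the lower barrier in electronic energy at B3LYP-D3/TZVP in the gas phase goes with the smaller mean share of their change in bond order that the two forming and breaking bonds have made at the transition state.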